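Two new bonds have to be made in `CCC[C:6]([CH:7]=[CH2:9])=[CH2:5].C/[CH:3]=[CH:2]\[N+](=O)[O-]>>CCC[C:6]1=[CH:7][CH2:9][C@H:2]([N+](=O)[O-])[C@H:3](C)[CH2:5]1`: C9-C2 and C5-C3. C9-C7, C6-C5 and C2-C3 each drop to a single bond, and C7-C6 rises to a double bond. I see nothing else change in the drawing.

The step drawn here, read from left to right, is a Diels-Alder reaction.

Partner A is `[CH2:9]=[CH:7][C:6](=[CH2:5])CCC`, which bears C5, C6, C7 and C9, and partner B is `C/[CH:3]=[CH:2]\[N+](=O)[O-]`, which bears C2 and C3.

Now I look at what stands on the reacting atoms. The propyl chain stands on C6. C5 and C9 are methylene ends. C2 carries the nitro group, and C3 carries the methyl group. So C5 goes to the methyl-bearing carbon, and C9 goes to the nitro-bearing carbon. The product ring has six carbons, with the nitro and methyl groups on neighbouring ring atoms.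

That leaves me with four questions. Do the two new bonds grow at one pace? Which partner gives electrons? What does it cost to bend each partner into shape? How high is the barrier?

I take the geometry next. At the saddle point the reacting atoms form a ring of six atoms, and the shape is endo. The optimised structure has 2.39 Å for C9-C2 and 2.13 Å for C5-C3 at the transition state. For scale, the product end of the path has a C9-C2 distance of 1.52 Å at the product end of the path and a C5-C3 distance of 1.54 Å. This structure also has a single imaginary frequency of 444i cm-1. I split that motion now: C5-C3 makes up 58% of the stretching of the two forming bonds in the imaginary mode, and C9-C2 makes up 42% of the stretching of the two forming bonds in the imaginary mode.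

How far has each bond come? I fix the terms here: the bond orders are of Wiberg's kind, in the IAO basis and the charges are IAO charges, at B3LYP-D3(BJ)/def2-SVP. C5-C3 has made 42% of its change in bond order at the transition state, and C9-C2 has made 26% of its change in bond order. At the transition state, C9-C2 is less advanced than C5-C3. I note a synchronicity of 0.77 at the transition state. For the old double bonds, the saddle point shows C9-C7 with a bond order of 1.59 at the transition state, C6-C5 with a bond order of 1.45 and C2-C3 with a bond order of 1.42. The central link of partner A has C7-C6 with a bond order of 1.31.

Where does this point lie on the path? The two forming bonds have made 34% of their change in bond order on average. The transition state is early, and along the path the bonds change in one stage.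

Which partner gives electrons? Partner A has given up 0.15 e of charge at the transition state, and partner B has taken up 0.15 e of charge at the transition state. I check the frontier orbitals as well. The gap from the HOMO of partner B to the LUMO of partner A at B3LYP-D3(BJ)/def2-SVP, 7.2 eV, is larger than the gap from the HOMO of partner A to the LUMO of partner B at B3LYP-D3(BJ)/def2-SVP, 4.0 eV.

Now I need energies. The setting, unless another is named: electronic energy, ωB97M-V/def2-TZVP//B3LYP-D3(BJ)/def2-SVP, the gas phase, with a barrier measured from the separated molecules. How high is the climb? The calculation gives a 17.4 kcal/mol barrier above the separated molecules, in electronic energy at ωB97M-V/def2-TZVP//B3LYP-D3(BJ)/def2-SVP in the gas phase.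

What does the bending cost? In the calculation, the 17.9 kcal/mol of electronic energy to distort partner A, the 12.9 kcal/mol of electronic energy to distort partner B and the electronic interaction energy of -20.2 kcal/mol between them add up to the barrier of 10.6 kcal/mol in electronic energy above the separated molecules at B3LYP-D3(BJ)/def2-SVP in the gas phase.

Where does the step end? The computed end point is a reaction energy of -51.9 kcal/mol between the separate, relaxed molecules of the two sides, in electronic energy at ωB97M-V/def2-TZVP//B3LYP-D3(BJ)/def2-SVP in the gas phase.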